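An acetyl group sits on one reacting carbon and a propyl group on the other in `CC(=O)[C:2]#[N+:9][S-:8].CCC[C:7]#[N:3]>>CCC[c:7]1[s:8][n:9][c:2](C(C)=O)[n:3]1`. The step drawn here, read from left to right, is a 1,3-dipolar cycloaddition of a nitrile sulfide to a nitrile.

What does the nitrile sulfide bring to the step? `CC(=O)[C:2]#[N+:9][S-:8]` is a chain of three reacting atoms: C2, N9 and S8. C2 carries the acetyl group through its carbonyl carbon and is joined to N9 by a triple bond. N9 bears a formal positive charge. S8, at the other end of the chain, bears a formal negative charge and has no further substituent.

What does the nitrile bring? `CCC[C:7]#[N:3]` has a cyano group, in which C7 and N3 are joined by a triple bond. The propyl group stands on C7, while N3 carries no substituent and no formal charge.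

Which bonds form? Two bonds form, and each links one molecule to the other. C2-N3 forms between the acetyl-bearing carbon and the nitrogen of the cyano group. S8-C7 forms between the sulfur and the propyl-bearing carbon. Each end of the chain thus becomes bonded to one atom of the cyano group.

What becomes of the two triple bonds? C2-N9 and N3-C7 are drawn as triple bonds in the reactants and as ring bonds in the product. Neither of them breaks.

What is new in the product? `CCCc1nc(C(C)=O)ns1` has a five-membered ring of one sulfur, two nitrogens and two carbons, and it carries no formal charges. The acetyl group stands on the ring carbon between the two nitrogens, and the propyl group on the ring carbon between nitrogen and sulfur.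

Geometries from B3LYP-D3(BJ)/def2-SVP; on them electronic energies in the gas phase, barriers from the separated molecules. From M06-2X/def2-TZVP to ωB97M-V/def2-TZVP this step's barrier goes from 8.1 kcal/mol to 6.2 kcal/mol: by -1.9 kcal/mol. Its class, 32 steps computed alike, has a median of -1.7 kcal/mol for that change, with eight of ten from -1.9 kcal/mol to -1.0 kcal/mol: this step lies at the lower edge of that span. Add the class's median to a barrier at M06-2X/def2-TZVP: in eight of ten or more of these steps the sum lay within 0.7 kcal/mol of the barrier at ωB97M-V/def2-TZVP; on a next step of the class allow for as much. For this step the sum is 6.4 kcal/mol and the barrier at ωB97M-V/def2-TZVP 6.2 kcal/mol: 0.2 kcal/mol apart, within the allowance; with nothing added the two barriers lie 1.9 kcal/mol apart; this step is itself among the 32 steps counted.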